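Which bonds does the step `CC(C)[C-:1]([N+:8]#[C:7]C)[C:9](C)=[O:5]>>CC(C)[c:1]1[n:8][c:7](C)[o:5][c:9]1C` make and break, and between which labelled atoms? The step drawn here, read from left to right, is a ring closure of a C-acyl nitrile ylide to an oxazole. One bond has to be made, C7-O5, and no pair of bonded atoms is parted. As drawn, C9-O5 drops to a single bond, C7-N8 drops from a triple to a double bond, and C1-C9 rises to a double bond. The reactant is an open chain with two formal charges: C1 carries the negative charge and N8 the positive one. C1 is bonded to N8, to C9 and to the central carbon of an isopropyl group. N8 is joined by a triple bond to C7, and C7 bears a methyl group. C9 is the carbonyl carbon of an acetyl group, with a methyl group and a double bond to O5. The product is a neutral five-membered ring of C1, N8, C7, O5 and C9, holding one oxygen, one nitrogen and three carbons. In this ring C7 lies between N8 and O5, and C9 lies between O5 and C1. The isopropyl group stands on C1, and methyl groups stand on C7 and C9. All energies are electronic energies in the gas phase; each reaction energy is taken between the reactant and the product, each at its lowest located minimum; both levels are run on one set of geometries, from B3LYP-D3(BJ)/def2-SVP. This step's reaction energy reads -41.8 kcal/mol at B3LYP-D3(BJ)/def2-SVP and -50.8 kcal/mol at ωB97M-V/def2-TZVP; the shift is -9.0 kcal/mol. For this class (54 counted steps), the median shift is -7.9 kcal/mol, with eight of ten between -8.7 kcal/mol and -6.6 kcal/mol; this step is among those counted and lies under that span. On a further step of the class, take 7.9 kcal/mol off the value at B3LYP-D3(BJ)/def2-SVP, and the result estimates that step's reaction energy at ωB97M-V/def2-TZVP, allowing 1.3 kcal/mol (how far that span reaches from its median); the margin tells how well the one level can stand in for the other in this class, not how accurate either is. For this step the rule yields -41.8 kcal/mol less 7.9 kcal/mol, that is -49.7 kcal/mol, against -50.8 kcal/mol at ωB97M-V/def2-TZVP; the difference, 1.1 kcal/mol, is inside the margin; without the median shift the two values lie 9.0 kcal/mol apart; a step beyond the span's end nearer the median can still lie inside the margin, which is the span's longer side.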